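The bonds to track sit in this reaction: `CCO[C:5]1=[C:9](Cl)[CH2:8][S:7](=O)(=O)[CH2:1]1>>CCO[C:5]([C:9](Cl)=[CH2:8])=[CH2:1].O=[S:7]=O`. C8-S7 and C1-S7 break, C8-C9 and C5-C1 each rise to a double bond, and C9-C5 drops to a single bond. The reactant is a five-membered ring. The ethoxy group stays on C5, the chlorine stays on C9, and S7 leaves with its two oxygens.

The step drawn here, read from left to right, is a cheletropic loss of sulfur dioxide from a 3-sulfolene to a diene.

What is open: how high is the saddle point of this step, and does one number describe it? If several numbers are all correct, which kind of energy does each belong to, and from where is each counted?

For everything below, energies are given in electronic energy at ωB97M-V/def2-TZVP//B3LYP-D3(BJ)/def2-SVP in the gas phase, unless something else is named, and a barrier is counted from the reactant at its lowest located minimum. On that footing the saddle point stands at a 32.3 kcal/mol barrier in electronic energy above the reactant at its lowest located minimum at ωB97M-V/def2-TZVP//B3LYP-D3(BJ)/def2-SVP in the gas phase.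

Now the kinds of energy, one correction at a time, beginning with the zero-point term. That term brings a 30.5 kcal/mol barrier in electronic energy with zero-point energy above the reactant at its lowest located minimum at ωB97M-V/def2-TZVP//B3LYP-D3(BJ)/def2-SVP in the gas phase. Thermal terms go on next. The step then carries a 30.6 kcal/mol barrier in enthalpy above the reactant at its lowest located minimum at ωB97M-V/def2-TZVP//B3LYP-D3(BJ)/def2-SVP in the gas phase. Then comes the free energy, every mode still treated as harmonic. Here the step has a 30.4 kcal/mol barrier in free energy (harmonic, 1 atm) above the reactant at its lowest located minimum at ωB97M-V/def2-TZVP//B3LYP-D3(BJ)/def2-SVP in the gas phase. One side note on that correction: going from electronic energy to free energy (harmonic, 1 atm) at B3LYP-D3(BJ)/def2-SVP in the gas phase lowers the barrier, counted from the reactant at its lowest located minimum, by 1.9 kcal/mol.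

The low modes can be handled differently. After that treatment the step shows a 30.2 kcal/mol barrier in free energy (low modes after Grimme, 1 atm) above the reactant at its lowest located minimum at ωB97M-V/def2-TZVP//B3LYP-D3(BJ)/def2-SVP in the gas phase.

The standard state of a free energy is the reference concentration or pressure of the species to which it refers, and for a dissolved species that is a fixed molar concentration. Moved to that reference, the step has a 30.4 kcal/mol barrier in free energy (harmonic, 1 M) above the reactant at its lowest located minimum at ωB97M-V/def2-TZVP//B3LYP-D3(BJ)/def2-SVP in the gas phase, alongside a 30.2 kcal/mol barrier in free energy (low modes after Grimme, 1 M) above the reactant at its lowest located minimum at ωB97M-V/def2-TZVP//B3LYP-D3(BJ)/def2-SVP in the gas phase.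

Now the starting point of the count. The path has a minimum of its own at the reactant end, and a count can begin there as well. How high is the saddle point seen from that end? The calculation places it at a 32.3 kcal/mol barrier in electronic energy above the minimum at the reactant end of the path at ωB97M-V/def2-TZVP//B3LYP-D3(BJ)/def2-SVP in the gas phase.

Where does the step lead? One figure for that is a reaction energy of -2.6 kcal/mol in electronic energy between the minima at the two ends of the path at B3LYP-D3(BJ)/def2-SVP in the gas phase. The other is a reaction energy of 11.2 kcal/mol in electronic energy between the minima at the two ends of the path at ωB97M-V/def2-TZVP//B3LYP-D3(BJ)/def2-SVP in the gas phase.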